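`CC(C)(c1cccc(Cl)c1)[C:2]#[CH:7].C[S:5][OH:6]>>CC(C)(c1cccc(Cl)c1)[C:2](=[CH2:7])[S@@:5](C)=[O:6]`

`CC(C)(Br)[C:2]#[CH:7].C[S:5][OH:6]>>CC(C)(Br)[C:2](=[CH2:7])[S@@:5](C)=[O:6]`

Each of the two reactions drawn here, read from left to right, is a syn addition of a sulfenic acid to an alkyne over five centres, giving the vinyl sulfoxide.

Both reactions use the same reagent, a sulfenic acid in which S5 carries a methyl group and O6, and O6 carries H6. The two alkynes also share the same core: at the open end stands C7 with its one hydrogen, and C2 is joined to a saturated carbon that carries two methyl groups and one further group. The reacting atoms and the bond changes are the same in both reactions. O6-H6 breaks. C7-H6 forms at the open end of the alkyne. C2-S5 forms at the other alkyne carbon. C7-C2, drawn as a triple bond in the alkyne, is drawn as a double bond in the product.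

The one group that is changed sits on the saturated carbon: in the 3-chlorophenyl member it is a benzene ring bearing a chlorine, and in the bromo member it is a bromine atom. That carbon gains and loses no bond as drawn, and it stands next to C2. The products are vinyl sulfoxides. In each, C2 carries the sulfur and the saturated carbon, and C7 is a methylene end carrying the former H6 and its own hydrogen. The sulfur keeps its methyl group and is drawn with a double bond to O6. The 3-chlorophenyl ring and the bromine stay in place in their products.

Every barrier below is an electronic energy at B3LYP-D3(BJ)/def2-SVP; the geometries come from the gas phase for both media; the zero of both barriers is the separated molecules; two barriers that lie 1.0 kcal/mol or less apart count as too close to call. In the gas phase the barrier is 3.2 kcal/mol for the 3-chlorophenyl member and 4.2 kcal/mol for the bromo member, a gap of 1.0 kcal/mol: too close to call. The barriers in a conductor-like polarizable continuum model of toluene are 5.1 kcal/mol for the 3-chlorophenyl member and 6.5 kcal/mol for the bromo member: the two lie 1.4 kcal/mol apart, and the 3-chlorophenyl member has the lower barrier. The change from the gas phase to the conductor-like model of toluene moves the 3-chlorophenyl member's barrier by +1.9 kcal/mol and the bromo member's by +2.3 kcal/mol; with its sign, as the bromo member's barrier less the 3-chlorophenyl member's, the gap reads +1.0 kcal/mol and then +1.4 kcal/mol: a move of 0.4 kcal/mol. Across 212 counted pairs of 169 reactions in this class, a gap moves by 0.2 kcal/mol in the median where a barrier moves by 1.7 kcal/mol (sizes alone), and by 0.4 kcal/mol or less in eight pairs of ten; 99 of the pairs have a gap that is called in the gas phase: in the conductor-like model of toluene the order is kept in 94 of these, turned round in none and too close to call in 5; the count takes in this pair too. If a further pair of this class is in question, the gap in the conductor-like model of toluene is usually found within 0.4 kcal/mol of the gap in the gas phase; against a gap's 0.2 kcal/mol, a barrier's own median move is 1.7 kcal/mol: twice as much or more; these numbers are on the change of medium alone, not on how true the continuum model is. With 0.4 kcal/mol, the move of this pair's gap lies within the allowance of 0.4 kcal/mol; the order of the two is too close to call in the gas phase and called in the conductor-like model of toluene, with the 3-chlorophenyl member the lower.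

How often such an estimate holds was counted on some computed cases of the class; for further cases it may hold less often.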